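As drawn, the chain of `CC[C:4](/[CH:3]=[CH:1]\[CH:2]=[CH2:7])=[C:5]=O>>CC[C:4]1=[CH:3][CH:1]=[CH:2][CH2:7][C:5]1=O` carries one substituent: an ethyl group on C4, the carbon next to the ketene carbon C5.

The step drawn here, read from left to right, is a six-electron ring closure of a dienylketene to a cyclohexa-2,4-dienone.

In the reactant `[CH2:7]=[CH:2]/[CH:1]=[CH:3]\[C:4](=[C:5]=O)CC`, C4 has three neighbours: the ethyl group, C3 and C5, and it carries no hydrogen. C5 is doubly bonded to C4 and to the oxygen atom, and it carries no hydrogen either. The rest of the chain is made up of C3, C1, C2 and C7. C3-C1 is a double bond, C1-C2 is a single bond, and C2-C7 is a double bond with a methylene end at C7. C3, C1 and C2 each carry one hydrogen. The C3-C1 double bond is drawn with C4 and C2 cis to each other. Counted along the chain, C5 and C7 are the two ends of a run of six carbon atoms: C5, C4, C3, C1, C2 and C7.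

One bond forms: C5-C7, between the ketene carbon and the methylene end, and it closes the ring. The other five changes are changes of bond order. C5-C4 drops to a single bond, and C4-C3 rises to a double bond. C3-C1 drops to a single bond, and C1-C2 rises to a double bond. C2-C7 drops to a single bond. No bond breaks, no hydrogen changes its atom, and the carbon-oxygen double bond is drawn as a double bond on both sides.

What is new in the product `CC[C:4]1=[CH:3][CH:1]=[CH:2][CH2:7][C:5]1=O` is a six-membered ring of carbon atoms: C5 is now a ketone carbon between C4 and C7, C7 is a ring methylene group, and C4 is a ring carbon that bears the ethyl group.

In this class one molecule passes through the saddle point; level, geometries and harmonic frequencies: B3LYP-D3(BJ)/def2-SVP; an ideal gas, 298.15 K, 1 atm; barriers count from the reactant at its lowest located minimum. Added here are the changes in zero-point energy and thermal enthalpy and the entropy term, which is minus the temperature times the change in entropy. The barrier goes from 9.7 kcal/mol in electronic energy to 10.9 kcal/mol in free energy: by +1.2 kcal/mol. By itself the entropy term is +2.2 kcal/mol: on one molecule's way to the saddle point, translation and nearly all rotation stay as they were. 66 reactions of the class are counted: their median correction is +1.3 kcal/mol, and four of five run from +0.7 kcal/mol to +2.1 kcal/mol; here it lies inside that range. Among these reactions a correction of +1.3 kcal/mol brought the electronic barrier to the one in free energy, within a margin of 0.8 kcal/mol, in at least four cases in five. This reaction's own sum, 11.0 kcal/mol, misses the computed 10.9 kcal/mol by 0.1 kcal/mol: inside the margin.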